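`Cl/[CH:6]=[CH:9]/[CH:3]=[CH2:8].COc1ccccc1[CH:4]=[O:2]`

Let us begin at the one position that we vary, the group on C6, where we try chloro, fluoro, bromo and hydrogen. We write the chloro member in full on the board: `Cl/[CH:6]=[CH:9]/[CH:3]=[CH2:8].COc1ccccc1[CH:4]=[O:2]>>COc1ccccc1[C@H:4]1[C@H:6](Cl)[CH:9]=[CH:3][CH2:8][O:2]1`. The aldehyde partner stays `COc1ccccc1C=O` in all four members, and the dienes of the other three are `C=C/C=C/F` for the fluoro member, `C=C/C=C/Br` for the bromo member and `C=CC=C` for the hydrogen member.

What do all four share? Two bonds form, C6-C4 and C8-O2, and at the transition state the reacting atoms make a ring of six atoms. Reading the drawn structures from left to right, C4-O2 drops to a single bond, C6-C9 drops to a single bond, C3-C8 drops to a single bond, and C9-C3 rises to a double bond. Each product is a ring of six atoms, with O2 joined to both C4 and C8, and with a double bond between C9 and C3.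

Now, what differs, and where does it sit? The varied group stands directly on C6, one of the two diene carbons that take up a new bond. C8, at the far end of the diene, is a methylene end in every member, and the methoxy-bearing benzene ring on C4 never changes. As drawn, the members fall into two groups: chloro, fluoro and bromo each put a halogen and one hydrogen on C6, while the hydrogen member has a methylene end there.

Three questions are open on the board. How high is each barrier? How do the two new bonds stand at the saddle point? And which other quantity changes from member to member along with the barrier?

Let us agree on the setting, unless another is named: electronic energy, ωB97M-V/def2-TZVP//B3LYP-D3(BJ)/def2-SVP, the gas phase, with a barrier measured from the separated molecules. Each member's transition state is the exo one; the endo paths are not compared here. For the atoms and bonds, charges are IAO charges and bond orders are Wiberg bond orders in the IAO basis, at B3LYP-D3(BJ)/def2-SVP.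

We take the barriers in pairs, beginning with two of the halogen members: the barrier in electronic energy above the separated molecules at ωB97M-V/def2-TZVP//B3LYP-D3(BJ)/def2-SVP in the gas phase for the chloro member, 27.9 kcal/mol, and that for the fluoro member, 28.6 kcal/mol, are about the same. Turning to the remaining two, the barrier in electronic energy above the separated molecules at ωB97M-V/def2-TZVP//B3LYP-D3(BJ)/def2-SVP in the gas phase for the bromo member, 27.4 kcal/mol, and that for the hydrogen member, 26.7 kcal/mol, are about the same. Over all four members we have a range of 1.9 kcal/mol between the lowest and the highest value of the barrier in electronic energy above the separated molecules at ωB97M-V/def2-TZVP//B3LYP-D3(BJ)/def2-SVP in the gas phase in the series.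

Where on the path does the saddle point stand? The transition state is central in all four members. Let us look at the two new bonds in two of the members. At the transition state of the hydrogen member, C8-O2 and C6-C4 are about equally far along. Likewise, C8-O2 and C6-C4 are about equally far along at the transition state of the fluoro member.

How long is C6-C4, the new bond at the varied position, in each member? In rising order of the length of C6-C4 at the transition state: the fluoro member, 2.14 Å, and the hydrogen member, 2.14 Å, about the same; the chloro member, 2.21 Å, and the bromo member, 2.22 Å, about the same. And the bond at the other end of the diene? The optimised structures show a C8-O2 distance of 1.90 Å at the transition state of the fluoro member and a C8-O2 distance of 1.93 Å at the transition state of the hydrogen member. For the remaining pair, they show a C8-O2 distance of 1.84 Å at the transition state of the chloro member and a C8-O2 distance of 1.84 Å at the transition state of the bromo member.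

Next we turn to the atom that carries the varied group, and ask what charge it bears at the saddle point. In rising order of the charge on C6 at the transition state: the hydrogen member, -0.29 e; the bromo member, -0.24 e; the chloro member, -0.19 e; the fluoro member, 0.13 e.

Does the charge on C6 at the transition state go along with the barrier here?

Among the four members, in every pair that differs in both, the lower barrier in electronic energy above the separated molecules at ωB97M-V/def2-TZVP//B3LYP-D3(BJ)/def2-SVP in the gas phase goes with the more negative charge on C6 at the transition state.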